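`C[Si](C)(C)C[C@H:5]([C:2]#[CH:4])[O:6][S:9]C`

C4-S9 is the bond to make and C5-O6 the bond to break in `C[Si](C)(C)C[C@H:5]([C:2]#[CH:4])[O:6][S:9]C>>C[Si](C)(C)C[CH:5]=[C:2]=[CH:4][S@:9](C)=[O:6]`. The step drawn here, read from left to right, is a [2,3]-sigmatropic rearrangement of a propargylic sulfenate to an allenyl sulfoxide. On the left, C5 is a stereocentre carrying one hydrogen, a trimethylsilylmethyl group, the ethynyl group and O6. The trimethylsilylmethyl group is a methylene carbon on C5 with a silicon atom on it, and that silicon bears three methyl groups. The ethynyl group is C2 triple-bonded to C4, with C2 attached to C5 and a terminal hydrogen on C4. O6 is single-bonded to C5 and to S9, and S9 has two neighbours, O6 and a methyl carbon. On the right, C5, C2 and C4 form the allene chain. C5 carries one hydrogen and the trimethylsilylmethyl group, and C4 carries one hydrogen and S9. S9 is a sulfoxide sulfur with three neighbours, C4, the methyl carbon and O6, and it is drawn as a stereocentre. O6 has S9 as its one neighbour. C2-C5 rises to a double bond, and O6-S9 rises to a double bond. C4-C2, triple on the left, is a double bond on the right. The comparison is of electronic energies in the gas phase; the geometries come from B3LYP-D3(BJ)/def2-SVP and stay the same at both levels; a reaction energy is the difference between the reactant and the product, each at its lowest located minimum. The reaction energy of this step is -2.4 kcal/mol at M06-2X/def2-TZVP, -4.4 kcal/mol at ωB97M-V/def2-TZVP: the reaction energy shifts by -2.0 kcal/mol. In this class, with 138 steps counted, the median shift is -2.6 kcal/mol, with eight of ten between -3.4 kcal/mol and -1.9 kcal/mol; among those counted, this step lies inside that span. For a further step of this class, its reaction energy at M06-2X/def2-TZVP less 2.6 kcal/mol stands for the one at ωB97M-V/def2-TZVP, with a margin of 0.8 kcal/mol, that span's farthest reach from its median; the margin tells how well the one level can stand in for the other in this class, not how accurate either is. Worked on this step, -2.4 kcal/mol less 2.6 kcal/mol makes -5.0 kcal/mol, where ωB97M-V/def2-TZVP gives -4.4 kcal/mol, a gap of 0.6 kcal/mol, inside the margin; the rule aside, 2.0 kcal/mol separates the value at M06-2X/def2-TZVP from the value at ωB97M-V/def2-TZVP.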